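Student: Which number should I mean when I say the barrier of this step, and how high is it?

Tutor: Let us read the drawing: `Fc1ccc([C:4]#[N+:1][O-:3])cc1.CCO[C:9]#[CH:2]>>CCO[c:9]1[o:3][n:1][c:4](-c2ccc(F)cc2)[cH:2]1`. On the left, C4 carries the para-fluorophenyl ring and is triply bonded to N1, which bears a formal positive charge. N1 is joined to O3, which bears a formal negative charge. The partner has a triple bond between C9 and C2: C9 carries the ethoxy group through its oxygen, and C2 carries a hydrogen. On the right, these atoms sit in one ring of five atoms, with the ethoxy group on C9 next to O3 and the para-fluorophenyl ring still on C4. Two bonds form, C4-C2 and O3-C9.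

The step drawn here, read from left to right, is a 1,3-dipolar cycloaddition of a nitrile oxide to an alkyne.

Before any number, take the view from the structures alone. The forecaster reasoned that the ethoxy group would donate into the triple bond and lower the climb relative to a plain alkyne. The forecaster expected the para-fluorophenyl group to damp the reactivity of its partner only slightly. The forecaster thought that some barrier would remain since the two molecules would have to assemble and bend. The forecaster also reasoned that the energy released would come from turning two pi bonds into two new sigma bonds and from closing an aromatic ring.

A barrier needs a definition before it gets a number. Barriers are counted from the separated molecules; unless something else is named they are given in electronic energy, in the gas phase, at ωB97M-V/def2-TZVP//B3LYP-D3(BJ)/def2-SVP. On that footing the calculation finds a barrier of 13.1 kcal/mol in electronic energy above the separated molecules at ωB97M-V/def2-TZVP//B3LYP-D3(BJ)/def2-SVP in the gas phase. The blind forecast of 10.0 kcal/mol for the barrier in electronic energy above the separated molecules at ωB97M-V/def2-TZVP//B3LYP-D3(BJ)/def2-SVP in the gas phase lies 3.1 kcal/mol under the calculated value.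

Now keep the structures and change only the way their energies are evaluated. The barrier in electronic energy above the separated molecules in the gas phase, always with the saddle point and the minima on both sides as optimised at B3LYP-D3(BJ)/def2-SVP, comes to 7.5 kcal/mol at B3LYP-D3(BJ)/def2-SVP, 11.2 kcal/mol at M06-2X/6-31G(d), 10.4 kcal/mol at PBE0-D3(BJ)/def2-TZVP, 13.1 kcal/mol at ωB97X-D/6-311+G(d,p) and 13.1 kcal/mol at ωB97M-V/def2-TZVP. Each of these can be set against the level that made the geometries. Going from B3LYP-D3(BJ)/def2-SVP to M06-2X/6-31G(d)//B3LYP-D3(BJ)/def2-SVP, in electronic energy in the gas phase, raises the barrier, counted from the separated molecules, by 3.7 kcal/mol. Next, going from B3LYP-D3(BJ)/def2-SVP to PBE0-D3(BJ)/def2-TZVP//B3LYP-D3(BJ)/def2-SVP, in electronic energy in the gas phase, raises the barrier, counted from the separated molecules, by 2.9 kcal/mol. And going from B3LYP-D3(BJ)/def2-SVP to ωB97X-D/6-311+G(d,p)//B3LYP-D3(BJ)/def2-SVP, in electronic energy in the gas phase, raises the barrier, counted from the separated molecules, by 5.6 kcal/mol.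

What does a surrounding solvent do to the number? Going from the gas phase to a conductor-like polarizable continuum model of acetonitrile at B3LYP-D3(BJ)/def2-SVP, in electronic energy, raises the barrier, counted from the separated molecules, by 2.9 kcal/mol. Next, going from the gas phase to the SMD (solvation model based on density) continuum model of acetonitrile at B3LYP-D3(BJ)/def2-SVP, in electronic energy, raises the barrier, counted from the separated molecules, by 2.7 kcal/mol. Then, going from the gas phase to a conductor-like polarizable continuum model of toluene at B3LYP-D3(BJ)/def2-SVP, in electronic energy, raises the barrier, counted from the separated molecules, by 1.6 kcal/mol. And going from the gas phase to the SMD (solvation model based on density) continuum model of toluene at B3LYP-D3(BJ)/def2-SVP, in electronic energy, raises the barrier, counted from the separated molecules, by 1.9 kcal/mol.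

Where does the step lead? The step has a -94.6 kcal/mol reaction energy in electronic energy between the separate, relaxed molecules of the two sides at ωB97M-V/def2-TZVP//B3LYP-D3(BJ)/def2-SVP in the gas phase. The blind forecast of -72.0 kcal/mol for the reaction energy in electronic energy between the separate, relaxed molecules of the two sides at ωB97M-V/def2-TZVP//B3LYP-D3(BJ)/def2-SVP in the gas phase lies 22.6 kcal/mol over the calculated value. The path has a -89.3 kcal/mol reaction energy in electronic energy between the minima at the two ends of the path at ωB97M-V/def2-TZVP//B3LYP-D3(BJ)/def2-SVP in the gas phase. The same path shows a -83.2 kcal/mol reaction energy in electronic energy between the minima at the two ends of the path at B3LYP-D3(BJ)/def2-SVP in the gas phase.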